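The bonds to be made and broken carry the atom labels of the reaction `C(OC[CH:9]=[CH2:6])/[CH:1]=[CH:3]/[CH:5]=[CH2:2]>>C1OC[C@H:9]2[C@H:1]1[CH:3]=[CH:5][CH2:2][CH2:6]2`. The step drawn here, read from left to right, is an intramolecular Diels-Alder reaction. The reactant `[CH2:2]=[CH:5]/[CH:3]=[CH:1]/COC[CH:9]=[CH2:6]` is a single open-chain ether, its oxygen atom standing between two methylene groups. One of these methylene groups is attached to C1, an end of a conjugated diene whose four carbons run C1, C3, C5, C2. The double bonds of this diene are C3-C1 and C2-C5, and C5-C3 is the single bond that links them. The other methylene group is attached to C9 of a terminal alkene, and the double bond of that alkene is C6-C9. As drawn, C1 bears one hydrogen and the first methylene group, C3 and C5 bear one hydrogen each, and C2 bears two hydrogens. C9 bears one hydrogen and the second methylene group, and C6 bears two hydrogens. The diene and the alkene belong to one molecule, linked from C1 to C9 through three atoms: methylene, oxygen, methylene. Two bonds form, C2-C6 and C1-C9, and both are new carbon-carbon single bonds. No bond is broken outright. C3-C1 drops to a single bond, C2-C5 drops to a single bond, and C6-C9 drops to a single bond, while C5-C3 rises to a double bond. The product `[CH:5]1=[CH:3][C@H:1]2COC[C@@H:9]2[CH2:6][CH2:2]1` is bicyclic: a six-membered carbocycle, with C5-C3 as its one double bond, shares C1-C9 with a five-membered ring that holds the oxygen. C1 and C9 are ring-fusion stereocentres with one hydrogen each, and C2 and C6 are ring methylene groups. Counted from the reactant at its lowest located minimum: electronic energies, gas phase, geometries from B3LYP-D3(BJ)/def2-SVP throughout. From B3LYP/def2-SVP to B3LYP-D3(BJ)/def2-SVP this step's barrier goes from 27.9 kcal/mol to 22.9 kcal/mol: by -5.0 kcal/mol. In its class, 329 steps computed alike, the same change comes to -7.3 kcal/mol in the median and to between -9.0 kcal/mol and -4.6 kcal/mol in eight of ten: this step lies inside that span. What to allow for on a next step of this class computed alike: 2.7 kcal/mol around the barrier at B3LYP/def2-SVP with the class's median added, as in eight of ten or more of these steps. Tried on this step: 20.6 kcal/mol expected, 22.9 kcal/mol found at B3LYP-D3(BJ)/def2-SVP: off by 2.3 kcal/mol, inside the allowance.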